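`Br[CH2:4][C:2]([CH:8]=[N+:6]=[N-:9])=[O:3]`

The ketone carbon C2 of `[N-:9]=[N+:6]=[CH:8][C:2](=[O:3])[CH2:4]Br` carries O3 as its carbonyl oxygen and has two carbon neighbours: C4, a methylene carbon bearing bromine, and C8, which bears one hydrogen and the diazo group, with N6 bonded to C8 and N9 at the terminus. The step as drawn is `Br[CH2:4][C:2]([CH:8]=[N+:6]=[N-:9])=[O:3]>>[N:9]#[N:6].Br[CH2:4][CH:8]=[C:2]=[O:3]`. The step drawn here, read from left to right, is a Wolff rearrangement. The product side holds two molecules: dinitrogen, `[N:9]#[N:6]`, built from N6 and N9, and the ketene `[O:3]=[C:2]=[CH:8][CH2:4]Br`. The C8-N6 bond breaks, and N6-N9 rises to a triple bond. The C4-C2 bond is lost and the new bond C4-C8 forms, as the bromomethyl group passes from C2 to C8. C2-C8 rises to a double bond. In the ketene, C8 bears the hydrogen and the bromomethyl group, and C2 is bonded to O3 and C8 alone.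

Each reaction energy is taken between the separate, relaxed molecules of the two sides; only the level of the energy changes: the geometries are those of B3LYP-D3(BJ)/def2-SVP; the energies are electronic, in the gas phase. From B3LYP-D3(BJ)/def2-SVP to ωB97M-V/def2-TZVP this step's reaction energy goes from -24.3 kcal/mol to -34.8 kcal/mol: a shift of -10.5 kcal/mol. For this class (110 counted steps), shifts run from -12.1 kcal/mol to -10.9 kcal/mol in eight cases of ten, with a median of -11.2 kcal/mol; among those counted, this step lies over that span. As to a further step of the class, the estimate of the reaction energy at ωB97M-V/def2-TZVP is the value at B3LYP-D3(BJ)/def2-SVP less 11.2 kcal/mol; the margin is 0.9 kcal/mol (how far the span above reaches from its median); that margin is on the change of level alone. This step by the rule: -24.3 kcal/mol less 11.2 kcal/mol comes to -35.5 kcal/mol; the calculation at ωB97M-V/def2-TZVP has -34.8 kcal/mol, 0.7 kcal/mol away, inside the margin; a step beyond the span's end nearer the median can still lie inside the margin, which is the span's longer side.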